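`Fc1ccccc1[C:3]1=[C:7](C(F)(F)F)[CH2:5][N:2]=[N:9][CH2:6]1>>Fc1ccccc1[C:3]([C:7](C(F)(F)F)=[CH2:5])=[CH2:6].[N:2]#[N:9]`

`CC(C)[C:3]1=[C:7](C(F)(F)F)[CH2:5][N:2]=[N:9][CH2:6]1>>CC(C)[C:3]([C:7](C(F)(F)F)=[CH2:5])=[CH2:6].[N:2]#[N:9]`

As drawn, from left to right, either reaction is a retro-Diels-Alder loss of dinitrogen from a 3,6-dihydropyridazine to a diene.

What stays the same in both reactions is the ring and what happens to it. Each reactant is a six-membered ring holding two adjacent nitrogen atoms joined by a double bond, with one carbon-carbon double bond opposite them. The ring runs from N2 through C5, C7, C3 and C6 to N9, and N9 closes it back onto N2. C5 and C6 are methylene carbons, each bonded to one ring nitrogen, and C7 bears a trifluoromethyl group. Two bonds break, C5-N2 and C6-N9, and no bond forms between atoms that are unbonded in the reactant. In the same step, C5-C7 rises to a double bond, C3-C6 rises to a double bond, C7-C3 drops to a single bond and N9-N2 rises to a triple bond.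

The one group that differs stands on C3. In the 2-fluorophenyl member it is a benzene ring with fluorine on the carbon next to the point of attachment; in the isopropyl member it is an isopropyl group, attached through the carbon that bears its two methyl groups. C3 has no bond to nitrogen: it is the neighbour of C6, which loses its bond to N9, and it stands at one end of both C3-C6 and C7-C3. The products are dinitrogen, from N2 and N9, and an open-chain diene that carries the trifluoromethyl group on C7 and the varied group on C3.

All barriers here are electronic energies in the gas phase; no lower barrier is named where the two lie within 1.0 kcal/mol; a barrier means, for both members, the height above the reactant at its lowest located minimum; no structure is optimised anew for either level: the geometries are those of B3LYP-D3(BJ)/def2-SVP.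

The barriers at B3LYP-D3(BJ)/def2-SVP are 12.0 kcal/mol for the 2-fluorophenyl member and 10.7 kcal/mol for the isopropyl member, a gap of 1.3 kcal/mol with the isopropyl member as the lower.

For the 2-fluorophenyl member the barrier at B3LYP-D3(BJ)/def2-TZVP is 9.9 kcal/mol, for the isopropyl member it is 9.2 kcal/mol: 0.7 kcal/mol apart, and so too close to call.

Set against B3LYP-D3(BJ)/def2-SVP, B3LYP-D3(BJ)/def2-TZVP moves the 2-fluorophenyl member's barrier by -2.1 kcal/mol and the isopropyl member's by -1.5 kcal/mol: the gap (the isopropyl member's barrier less the 2-fluorophenyl member's) goes from -1.3 kcal/mol to -0.7 kcal/mol and so moves by 0.6 kcal/mol.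

Over 315 counted pairs, made of 253 reactions of this class, barriers move by 1.6 kcal/mol in the median, gaps by 0.3 kcal/mol, each taken without its sign; in eight of ten pairs the gap moves by 0.7 kcal/mol at most; among the 144 pairs with a called gap at B3LYP-D3(BJ)/def2-SVP the order is the same at B3LYP-D3(BJ)/def2-TZVP for 123, the other way round for none and too close to call for 21; the count holds this pair too.

For a further pair of this class, carry the gap over from B3LYP-D3(BJ)/def2-SVP to B3LYP-D3(BJ)/def2-TZVP unchanged and allow 0.7 kcal/mol, which covers eight cases of ten; a barrier by itself moves by 1.6 kcal/mol in the median, at least twice as far as a gap (0.3 kcal/mol); these numbers are on the change of level alone, not on how true either level is.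

This pair's gap moves by 0.6 kcal/mol, within the 0.7 kcal/mol that eight of ten keep; the pair's order, called at B3LYP-D3(BJ)/def2-SVP, comes too close to call at B3LYP-D3(BJ)/def2-TZVP.

How often such an estimate holds was counted on some computed cases of the class; for further cases it may hold less often.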